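In `CC(C)(C)O[C:8](=[CH2:5])[CH2:1][Se@@:7](C)=[O:3]>>CC(C)(C)O[C:8]([CH2:5][O:3][Se:7]C)=[CH2:1]`, what changes when the tert-butoxy group on C8 is swapped for a 3-methoxyphenyl group?

Begin with the bonds, which the drawing alone gives you: C5-O3 has to form and C1-Se7 has to break, while C5-C8 and O3-Se7 drop to single bonds and C8-C1 rises to a double bond. O3 stays bonded to Se7, and the five atoms C1, C8, C5, O3 and Se7 make up the ring of the transition state. Now place the group that varies. It sits on C8, and C8 neither forms nor breaks a bond of its own in this drawing, but it stands next to both C5 and C1, the two carbons that gain and lose a bond. The 3-methoxyphenyl member is `C=C(C[Se@@](C)=O)c1cccc(OC)c1`, with everything else the same.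

Two things are open: what does the swap do to the barrier, and what does it do to each bond at the transition state?

Take the barrier. Unless something else is named, an energy here is an electronic energy at ωB97M-V/def2-TZVP on geometries from B3LYP-D3(BJ)/def2-SVP in the gas phase and a barrier is counted from the reactant at its lowest located minimum. In the calculation, going from the tert-butoxy member to the 3-methoxyphenyl member lowers the barrier in electronic energy above the reactant at its lowest located minimum at ωB97M-V/def2-TZVP//B3LYP-D3(BJ)/def2-SVP in the gas phase by 3.9 kcal/mol, from 23.6 kcal/mol to 19.7 kcal/mol.

Now the transition states, one bond at a time. Bond orders are Wiberg bond orders in the IAO basis, at B3LYP-D3(BJ)/def2-SVP. Where does the forming bond stand, the one that reaches C5? C5-O3 at the transition state of the 3-methoxyphenyl member, 2.11 Å, is shorter than that bond at the transition state of the tert-butoxy member, 2.16 Å. Then the breaking bond, at the other carbon next to C8: C1-Se7 at the transition state of the tert-butoxy member, 2.56 Å, is longer than that bond at the transition state of the 3-methoxyphenyl member, 2.47 Å. How far have the two bonds come on average? The mean share of their change in bond order that the two forming and breaking bonds have made at the transition state of the tert-butoxy member, 41%, and that at the transition state of the 3-methoxyphenyl member, 40%, are about the same. Within the tert-butoxy member, which of the two has moved on further? At the transition state of the tert-butoxy member, C1-Se7 is further along than C5-O3. How evenly do the bonds change? The synchronicity at the transition state of the tert-butoxy member, 0.76, is smaller than that at the transition state of the 3-methoxyphenyl member, 0.83. And where does each saddle point stand on its path? The transition state of the tert-butoxy member is central, and the transition state of the 3-methoxyphenyl member is early.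

Where does the step end? The reaction energy in electronic energy between the reactant and the product, each at its lowest located minimum at ωB97M-V/def2-TZVP//B3LYP-D3(BJ)/def2-SVP in the gas phase for the 3-methoxyphenyl member, -11.6 kcal/mol, is higher than that for the tert-butoxy member, -12.8 kcal/mol.

Does the C1-Se7 distance at the transition state go along with the barrier in this pair?

In this pair the lower barrier in electronic energy above the reactant at its lowest located minimum at ωB97M-V/def2-TZVP//B3LYP-D3(BJ)/def2-SVP in the gas phase goes with the shorter C1-Se7 distance at the transition state.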